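What happens in this step, and how far is its barrier corrected?

Start from the drawing, `NC(=O)[N:9](O)[CH2:1][CH3:4]>>[H]/[C-:1]=[N+:9](\O)C(N)=O.[CH4:4]`. N9 carries a hydroxyl group, a carbonyl carbon and an ethyl group, whose methylene carbon is C1 and whose methyl carbon is C4. C1 bears H1 and one further hydrogen. A carbon-hydrogen bond forms, a carbon-carbon bond breaks, a carbon-hydrogen bond breaks and a carbon-nitrogen single bond becomes a double bond: this pattern the step shares with the other members of its class, steps that start from one molecule, all from two public data sets, all recomputed at one level. The class takes in which changing bonds share an atom and leaves out all else in a structure; in size the members go up to 10 non-hydrogen atoms.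

The reactant is one neutral molecule, a urea: the carbonyl carbon joins N9 to an amino group. C4 has three hydrogens of its own, and its one bond to a heavy atom goes to C1. Two molecules stand on the product side. C1-C4 breaks and C1-H1 breaks, so both bonds that are lost start at C1. The new C4-H1 bond joins the two atoms they release, and C4 now bears four hydrogens as methane. In the other product C1-N9 rises to a double bond. C1 now bears one hydrogen and a formal negative charge, and N9 bears a formal positive charge. At the saddle point C1, C4 and H1 form a ring of three atoms, and N9 lies outside it.

Both barriers count from the minimum at the reactant end of the path, at B3LYP-D3(BJ)/def2-SVP, with geometries and harmonic frequencies of that level, as an ideal gas at 298.15 K and 1 atm; in this class one molecule passes through the saddle point. To reach a free energy of activation the electronic barrier is corrected for zero-point energy, for thermal enthalpy and, through minus the temperature times its change, for entropy. A correction of -5.2 kcal/mol leads from this step's barrier of 74.0 kcal/mol in electronic energy to 68.8 kcal/mol in free energy. A lone molecule gives up neither its translation nor much of its rotation on the way up, so the entropy term stays small: -0.6 kcal/mol. Four in five of 89 counted steps of the class show a correction from -6.4 kcal/mol to -4.3 kcal/mol, median -5.5 kcal/mol; this step's correction lies inside that range. A margin of 1.2 kcal/mol around the electronic barrier less 5.5 kcal/mol took in at least four in five of these steps: keep it for a further step. What the median correction gives here, 68.5 kcal/mol, misses the computed 68.8 kcal/mol by 0.3 kcal/mol: inside the margin.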